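`C[C:1](=[CH2:4])[N-:5][N+:6]#[C:7]c1cc(F)cc(F)c1`

Note to self, reacting atoms first, as drawn. C7 carries a phenyl ring with two fluorine substituents and is triple-bonded to N6, which holds the formal plus charge. N5, next to N6, holds the formal minus charge and is bonded to C1. C1 carries a methyl group and a double bond to C4, the methylene end. So the chain runs C7, N6, N5, C1, C4, with C7 and C4 as its two ends. Both fluorines sit on the phenyl ring, and neither is on a reacting atom.

The step as drawn: `C[C:1](=[CH2:4])[N-:5][N+:6]#[C:7]c1cc(F)cc(F)c1>>C[C:1]1=[N:5][N:6]=[C:7](c2cc(F)cc(F)c2)[CH2:4]1`. The step drawn here, read from left to right, is a 1,5-electrocyclisation of an N-vinyl nitrile imine.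

The product as drawn has a five-membered ring with two nitrogens in it, and it carries no formal charges. Reading across the arrow, C7-C4 forms, and it is the one new bond. C4 ends up bonded to both C1 and C7. C1-C4 drops to a single bond, N5-C1 rises to a double bond, and C7-N6 drops to a double bond. N5-N6 is drawn single on both sides, so the drawing alone says nothing about it. The methyl group stays on C1 and the phenyl ring stays on C7.

The bond to watch along the path is C7-C4. What follows is electronic energy at B3LYP-D3(BJ)/def2-SVP in the gas phase wherever nothing else is named, with each barrier counted from the minimum at the reactant end of the path. Bond orders are Wiberg bond orders in the IAO basis.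

On the climb, look at C7 and C4: at 25% of the stretch of the path in which the bonds change the electronic energy at B3LYP-D3(BJ)/def2-SVP in the gas phase is 16.9 kcal/mol above the minimum at the reactant end of the path, with C7-C4 at 2.48 Å (bond order 0.25).

Where does the transition state lie? 32% of the stretch of the path in which the bonds change lies before the transition state. What do C7 and C4 look like at that spot? At 32% of the stretch of the path in which the bonds change the electronic energy at B3LYP-D3(BJ)/def2-SVP in the gas phase is 17.3 kcal/mol above the minimum at the reactant end of the path, with C7-C4 at 2.41 Å (bond order 0.32). How far has the bond change come there? Judged by how far the bond change has come at the transition state, 27% (under 40% early, over 60% late), the transition state is early; the per cent of the stretch says where it lies on the way, which is another measure.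

How high is the barrier over this step? The calculation gives a barrier of 17.3 kcal/mol at B3LYP-D3(BJ)/def2-SVP in the gas phase, in electronic energy, above the minimum at the reactant end of the path. Next to it stands a barrier of 13.5 kcal/mol at ωB97M-V/def2-TZVP//B3LYP-D3(BJ)/def2-SVP in the gas phase, in electronic energy, above the minimum at the reactant end of the path. The path has a single stage.

At what point of the stretch does C7-C4 reach half of its change? C7-C4 reaches half of its change at 49% of the stretch of the path in which the bonds change.

Then C7-C4 once more: at 99% of the stretch of the path in which the bonds change the electronic energy at B3LYP-D3(BJ)/def2-SVP in the gas phase is 23.7 kcal/mol below the minimum at the reactant end of the path, with C7-C4 at 1.66 Å (bond order 0.96).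

The path goes on beyond the point at 99% of that stretch: the energy there is still 17.5 kcal/mol above the minimum at the product end of the path. The step carries a -41.2 kcal/mol reaction energy at B3LYP-D3(BJ)/def2-SVP in the gas phase, in electronic energy, between the minima at the two ends of the path. With the geometries unchanged, a better level, ωB97M-V/def2-TZVP, gives this step a reaction energy of -52.9 kcal/mol.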